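`Br[C:1]#[N+:6][O-:5].C=CCN1C(=O)[CH:3]=[CH:7]C1=O`
`Br[C:1]#[N+:6][O-:5].O=C1C=CC(=O)N1C[CH:9]=[CH2:4]`

Start with the drawing, because both partners tell you a lot before any energy comes in. `[O-:5][N+:6]#[C:1]Br` is a nitrile oxide: bromine sits on carbon C1, C1 has a triple bond to N6, and N6 carries O5, with a formal plus charge on N6 and a formal minus charge on O5. The other partner, `C=CCN1C(=O)C=CC1=O`, is a five-membered imide ring with an allyl group on its nitrogen. That molecule offers two carbon-carbon double bonds. One lies in the ring, between C3 and C7, with a carbonyl group next to each of those carbons. The other lies at the end of the allyl arm: C9 carries the methylene group that leads back to the imide nitrogen, and C4 is the bare methylene end.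

That gives a three-way fork, and on each branch two new bonds form, one from C1 and one from O5. On path 1, C1-C4 forms and O5-C9 forms, which gives `O=C1C=CC(=O)N1C[C@@H:9]1[CH2:4][C:1](Br)=[N:6][O:5]1`. Path 2 uses the same allyl double bond with the ends swapped: C1-C9 forms and O5-C4 forms, which gives `O=C1C=CC(=O)N1C[C@@H:9]1[CH2:4][O:5][N:6]=[C:1]1Br`. On path 3 the ring double bond reacts instead: C1-C3 forms and O5-C7 forms, which gives `C=CCN1C(=O)[C@H:3]2[C:1](Br)=[N:6][O:5][C@H:7]2C1=O`, and the allyl group stays as drawn.

From the structures alone, the forecaster reasoned that the ring double bond should be strongly electron poor between its two carbonyl groups. It reasoned that this bond should interact well with the filled orbital of the nitrile oxide. The forecaster argued that the ring should already hold the alkene partly bent, with less distortion needed on the way up. The forecaster judged that these gains should outweigh the extra substitution at that double bond. On the allyl arm, the forecaster expected that C1 would go to the open end C4, where the orbital coefficient should be larger. The forecaster expected that path 2 would force C1 against the substituted carbon C9, with a poorer coefficient match as well. Its ranking would have path 3 with the lowest barrier, path 1 next and path 2 highest.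

Energies are given in electronic energy at ωB97M-V/def2-TZVP//B3LYP-D3(BJ)/def2-SVP in the gas phase, unless something else is named, and a barrier is counted from the separated molecules. The blind forecast that the barriers would rise in the order path 3, path 1 and path 2 holds: in rising order of the barrier in electronic energy above the separated molecules at ωB97M-V/def2-TZVP//B3LYP-D3(BJ)/def2-SVP in the gas phase: path 3, 6.5 kcal/mol; path 1, 8.1 kcal/mol; path 2, 9.5 kcal/mol.

Now for what each transition state looks like. All three have one shape in common: the reacting atoms form a ring of five atoms. The bond orders are of Wiberg's kind, in the IAO basis, at B3LYP-D3(BJ)/def2-SVP. On path 1 the optimised structure has C1-C4 at 2.21 Å and O5-C9 at 2.47 Å at the transition state of path 1. At that point C1-C4 has made 28% of its change in bond order, and O5-C9 has made 20% of its change in bond order.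

Moving to the ring double bond, the calculation finds C1-C3 at 2.23 Å and O5-C7 at 2.35 Å at the transition state of path 3. Here C1-C3 has made 27% of its change in bond order, and O5-C7 has made 21% of its change in bond order.

Back on the allyl arm with the ends swapped, the structure has C1-C9 at 2.26 Å and O5-C4 at 2.34 Å at the transition state of path 2. In this case C1-C9 has made 27% of its change in bond order, and O5-C4 has made 23% of its change in bond order. The transition state is early in all three paths.

Next, the two double bonds head to head. Path 3 is favoured over path 1, of the paths computed: the barrier in electronic energy above the separated molecules at ωB97M-V/def2-TZVP//B3LYP-D3(BJ)/def2-SVP in the gas phase of path 3 lies 1.6 kcal/mol below that of path 1. Against the swapped allyl addition, the barrier in electronic energy above the separated molecules at ωB97M-V/def2-TZVP//B3LYP-D3(BJ)/def2-SVP in the gas phase of path 3 lies 3.0 kcal/mol below that of path 2.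

Now the products. In rising order of the reaction energy in electronic energy between the separate, relaxed molecules of the two sides at ωB97M-V/def2-TZVP//B3LYP-D3(BJ)/def2-SVP in the gas phase: path 1, -60.9 kcal/mol; path 2, -58.8 kcal/mol; path 3, -55.6 kcal/mol. Does the reaction energy go along with the barrier here?

Among the three paths, in two of the three pairs that differ in both, the lower barrier in electronic energy above the separated molecules at ωB97M-V/def2-TZVP//B3LYP-D3(BJ)/def2-SVP in the gas phase goes with the higher reaction energy between the separate, relaxed molecules of the two sides, in the other one with the lower: the two do not go one way together.

One more set of energies remains to be read. The calculation also has a 2.5 kcal/mol barrier in electronic energy above the separated molecules at B3LYP-D3(BJ)/def2-SVP in the gas phase on path 1. Beside it stands a 1.1 kcal/mol barrier in electronic energy above the separated molecules at B3LYP-D3(BJ)/def2-SVP in the gas phase on path 3. Last comes a 4.2 kcal/mol barrier in electronic energy above the separated molecules at B3LYP-D3(BJ)/def2-SVP in the gas phase on path 2.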